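For the step `[N-:6]=[N+:8]=[O:9].C1CC([C:4]2=[CH:7]CCCC2)C1>>C1CC([C@:4]23CCCC[C@H:7]2[O:9][N:8]=[N:6]3)C1`, how high is the barrier, and on what does that number depend?

Two bonds have to form, O9-C7 and N6-C4. No bond breaks outright: C7-C4 drops to a single bond, and O9-N8 drops to a single bond. The carbons C4 and C7 are the two ends of the double bond in the six-membered ring; C4 carries the cyclobutyl group and C7 carries a hydrogen. On the other partner, the oxygen O9 and the terminal nitrogen N6 are the two ends of the three-atom chain, with N8 in the middle. The new ring of the product holds five atoms: C4, C7, O9, N8 and N6. The step drawn here, read from left to right, is a 1,3-dipolar cycloaddition of nitrous oxide to an alkene.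

Three questions are open. How high does the saddle point lie above the starting materials? From which starting point is that height counted? How does it move when the energy method changes on the same geometries?

The level is ωB97M-V/def2-TZVP//B3LYP-D3(BJ)/def2-SVP in the gas phase, the energies are given in electronic energy and a barrier is counted from the separated molecules, unless something else is named. For this saddle point the calculation finds a barrier that comes to 29.5 kcal/mol above the separated molecules, in electronic energy at ωB97M-V/def2-TZVP//B3LYP-D3(BJ)/def2-SVP in the gas phase.

The separated molecules are one zero. The minimum at the reactant end of the path is another, the complex of the two partners. The same saddle point carries a barrier that comes to 33.1 kcal/mol above the complex of the two partners, in electronic energy at ωB97M-V/def2-TZVP//B3LYP-D3(BJ)/def2-SVP in the gas phase. How far apart do these two zeros lie at the level of the geometry? Counted from the complex of the two partners the barrier in electronic energy at B3LYP-D3(BJ)/def2-SVP in the gas phase is 5.0 kcal/mol higher than counted from the separated molecules. One caution: in a basis of this size each partner borrows the other's basis functions once the two are close, which lowers the complex and the transition state by a few kcal/mol against the separated molecules (basis-set superposition).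

The remaining question concerns the level of theory. What does each level give for one and the same saddle point? With the saddle point and the minima on both sides kept as optimised at B3LYP-D3(BJ)/def2-SVP, the barrier in electronic energy above the separated molecules in the gas phase comes to 23.7 kcal/mol at B3LYP-D3(BJ)/def2-SVP, 21.7 kcal/mol at B3LYP-D3(BJ)/6-31G(d), 27.5 kcal/mol at B3LYP-D3(BJ)/def2-TZVP, 28.6 kcal/mol at M06-2X/6-311+G(d,p) and 29.5 kcal/mol at ωB97M-V/def2-TZVP. Each value can also be read as a shift against the level of the geometry. In electronic energy in the gas phase, the change from B3LYP-D3(BJ)/def2-SVP to B3LYP-D3(BJ)/6-31G(d)//B3LYP-D3(BJ)/def2-SVP lowers the barrier, counted from the separated molecules, by 2.0 kcal/mol. In the same comparison, in electronic energy in the gas phase, the change from B3LYP-D3(BJ)/def2-SVP to B3LYP-D3(BJ)/def2-TZVP//B3LYP-D3(BJ)/def2-SVP raises the barrier, counted from the separated molecules, by 3.8 kcal/mol. Likewise, in electronic energy in the gas phase, the change from B3LYP-D3(BJ)/def2-SVP to M06-2X/6-311+G(d,p)//B3LYP-D3(BJ)/def2-SVP raises the barrier, counted from the separated molecules, by 4.9 kcal/mol.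

Where does the step lead? The path shows a reaction energy of -3.1 kcal/mol between the minima at the two ends of the path, in electronic energy at B3LYP-D3(BJ)/def2-SVP in the gas phase. The same path has a reaction energy of -9.7 kcal/mol between the minima at the two ends of the path, in electronic energy at ωB97M-V/def2-TZVP//B3LYP-D3(BJ)/def2-SVP in the gas phase.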